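Let us read the groups around the reacting atoms off the board: `F[C:8](/[CH:2]=[CH:9]/CCCC[CH:5]=[CH2:6])=[CH2:1]>>F[C:8]1=[CH:2][C@@H:9]2CCCC[C@H:5]2[CH2:6][CH2:1]1`. The fluorine sits on C8, an inner carbon of the chain C1, C8, C2, C9. C1 is a methylene end, double-bonded to C8, and C2 carries one hydrogen and is double-bonded to C9. C9 carries the chain of four methylene carbons that runs on to C5, and C5 is double-bonded to C6, a second methylene end. Nothing but hydrogen and the tether sits on C5 and C6.

The step drawn here, read from left to right, is an intramolecular Diels-Alder reaction.

Two new bonds form, C9-C5 and C1-C6. C2-C8 rises to a double bond, while C9-C2, C8-C1 and C5-C6 each drop to a single bond.

The forecaster reasoned that the fluorine on C8 would polarize the termini only weakly. It expected the plain terminal alkene to bring no activation. It expected the tether to lower the barrier somewhat, and it expected the closing of a trans fusion to raise it slightly. The forecaster concluded that this balance would give one definite figure for the barrier. The forecaster reasoned that the tether would pull C9 and C5 together, so C9-C5 should change before C1-C6. The forecaster expected a single concerted stage through one saddle. The forecaster judged that the transition state should be central, with bond making and the loss of two pi bonds in balance.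

Now we turn to the calculation. Unless something else is named, an energy here is an electronic energy at B3LYP-D3(BJ)/def2-SVP in the gas phase and a barrier is counted from the minimum at the reactant end of the path. Charges are IAO charges and bond orders are Wiberg bond orders in the IAO basis.

Where does the transition state lie? The transition state comes at 44% of the stretch of the path in which the bonds change. Our eyes go to C9-C5 and C1-C6: at 44% of the stretch of the path in which the bonds change, the electronic energy at B3LYP-D3(BJ)/def2-SVP in the gas phase is 17.9 kcal/mol above the minimum at the reactant end of the path, with C9-C5 at 2.30 Å (bond order 0.32), C1-C6 at 2.25 Å (0.36).

How high is the climb? The calculation offers a 24.1 kcal/mol barrier at ωB97M-V/def2-TZVP//B3LYP-D3(BJ)/def2-SVP in the gas phase, in electronic energy, above the minimum at the reactant end of the path. The path's own figure is a 17.9 kcal/mol barrier at B3LYP-D3(BJ)/def2-SVP in the gas phase, in electronic energy, above the minimum at the reactant end of the path. The blind forecast of 27.0 kcal/mol for the barrier in electronic energy above the minimum at the reactant end of the path at B3LYP-D3(BJ)/def2-SVP in the gas phase was 9.1 kcal/mol too high.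

On where the saddle falls, the blind forecast that the transition state would be central does not hold: at the transition state the two forming bonds stand, on average, at 34% of their change in bond order; under 40% counts as early and over 60% as late, so it is early; the per cent of the stretch measures something else, the place on the way.

Do C9-C5 and C1-C6 change together or one after the other? At the transition state, C1-C6 and C9-C5 are about equally far along. C9-C5 is half changed at 55% of the stretch of the path in which the bonds change, and C1-C6 is half changed at 52% of that stretch. The blind forecast that C9-C5 would change before C1-C6 along the path stays open: the calculation does not settle it.

On the shape of the path, the forecast that the path would run in one stage holds: the path has a single stage.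

Now we take C9-C5 and C1-C6 once more: at 96% of the stretch of the path in which the bonds change, the electronic energy at B3LYP-D3(BJ)/def2-SVP in the gas phase is 25.6 kcal/mol below the minimum at the reactant end of the path, with C9-C5 at 1.75 Å (bond order 0.90), C1-C6 at 1.67 Å (0.95). The path goes on beyond the point at 96% of that stretch: the energy there is still 20.7 kcal/mol above the minimum at the product end of the path. The step carries a -46.3 kcal/mol reaction energy at B3LYP-D3(BJ)/def2-SVP in the gas phase, in electronic energy, between the minima at the two ends of the path.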